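Which bonds have to be made and broken in `C[C@H](C1CCC1)[CH:7]=[O+:9][BH3-:1]>>C[C@H](C1CCC1)[CH2:7][O:9][BH2:1]`?

As drawn, from left to right, this step is a hydride shift from boron to carbon in the Lewis adduct of a borane and a carbonyl compound.

H1-C7 has to form, B1-H1 has to break, and C7-O9 drops to a single bond. On the reactant side stands the adduct, a single molecule with two formal charges: B1 is negative and carries H1 and two further hydrogens, while O9 is positive, bound to B1 and double-bonded to C7. C7 carries one hydrogen of its own and one carbon neighbour. That neighbour is a stereocentre, with a methyl group, a hydrogen and a cyclobutyl ring of four carbons on it. On the product side stands one neutral molecule with no formal charge on any atom: B1 is left with two hydrogens, O9 links B1 to C7, and C7 now carries two hydrogens, the former H1 among them.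

The comparison is of electronic energies in the gas phase; a reaction energy is the difference between the reactant and the product, each at its lowest located minimum; both levels are run on one set of geometries, from B3LYP-D3(BJ)/def2-SVP. For this step the calculation gives a reaction energy of -37.1 kcal/mol at B3LYP-D3(BJ)/def2-SVP and of -36.0 kcal/mol at B3LYP-D3(BJ)/def2-TZVP: a shift of +1.1 kcal/mol. Over 253 counted steps of this class, the median shift is +1.1 kcal/mol and eight of ten fall between +0.3 kcal/mol and +1.5 kcal/mol; this step is among those counted and lies inside that span. As to a further step of the class, the class's rule gives its reaction energy at B3LYP-D3(BJ)/def2-TZVP as the one at B3LYP-D3(BJ)/def2-SVP plus 1.1 kcal/mol, give or take 0.8 kcal/mol, as far as that span reaches from the median; such a margin covers the move from one level to the other and says nothing of the error left at the second. Worked on this step, -37.1 kcal/mol plus 1.1 kcal/mol makes -36.0 kcal/mol: the value at B3LYP-D3(BJ)/def2-TZVP, to the tenth.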